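Here is the step, `[CH:1]#[N+:9][NH-:6].C[C:3]#[C:8]C=O>>C[c:3]1[nH:6][n:9][cH:1][c:8]1C=O`, and you begin with what sits at the reacting atoms: one hydrogen on C1, one hydrogen on N6, a methyl group on C3 and an aldehyde group on C8. The step drawn here, read from left to right, is a 1,3-dipolar cycloaddition of a nitrile imine to an alkyne. What is each molecule? `[CH:1]#[N+:9][NH-:6]` is a three-atom chain, C1, N9, N6, with a positive charge on N9 and a negative charge on N6; C1 and N9 share a triple bond. `C[C:3]#[C:8]C=O` is an alkyne whose triple bond runs between C3 and C8. Which bonds are new? C1-C8 forms and N6-C3 forms, and these two bonds close the five-membered ring of `C[c:3]1[nH:6][n:9][cH:1][c:8]1C=O`. Where do the two triple bonds end up? C1-N9 and C8-C3 are both bonds of that ring. Barriers are told in electronic energy, at B3LYP-D3(BJ)/def2-SVP; the zero of every barrier is the separated molecules; a solvent model enters by single points alone, on the geometries optimised in the gas phase. This step has a barrier of 4.0 kcal/mol in the gas phase and one of 5.5 kcal/mol in a conductor-like polarizable continuum model of acetonitrile; that makes a shift of +1.5 kcal/mol. With 341 steps of this class counted, this change of medium moves the barrier by +2.1 kcal/mol in the median; +1.3 kcal/mol to +3.1 kcal/mol covers eight of ten steps; this step belongs to those counted and lies within that span. Should a further step of the class come up, the barrier in the conductor-like model of acetonitrile is estimated as the one in the gas phase plus 2.1 kcal/mol; that estimate has a margin of 1.0 kcal/mol, the farthest that the span runs from its median; such a margin leaves the continuum model's own error aside. On the present step 4.0 kcal/mol plus 2.1 kcal/mol comes out at 6.1 kcal/mol, while the conductor-like model of acetonitrile gives 5.5 kcal/mol, and that leaves 0.6 kcal/mol, inside the margin; with nothing added the gap would be 1.5 kcal/mol.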